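`C[Si](C)(C)[N:2]=[N+:5]=[N-:8].COC[CH:1]=[CH2:6]>>COC[C@H:1]1[N:2]([Si](C)(C)C)[N:5]=[N:8][CH2:6]1`

`C[Si](C)(C)[N:2]=[N+:5]=[N-:8].CC(=O)O[CH:1]=[CH2:6]>>CC(=O)O[C@@H:1]1[N:2]([Si](C)(C)C)[N:5]=[N:8][CH2:6]1`

Each of the two reactions drawn here, read from left to right, is a 1,3-dipolar cycloaddition of an azide to an alkene.

One swap between the two structures: the group on C1, methoxymethyl in the methoxymethyl member and acetoxy in the acetoxy member. The azide is the same in both, trimethylsilyl azide: a chain of N2, N5 and N8, with silicon on N2, a formal positive charge on N5 and a formal negative charge on N8. The alkene partner has a double bond between C1 and C6, and C6 is a bare methylene end. In the methoxymethyl member that partner is allyl methyl ether: a methylene carbon joins C1 to the ether oxygen. In the acetoxy member it is vinyl acetate: the ester oxygen is bonded straight to C1. Either way, the varied group sits on an atom that takes on a new bond. Bond changes are the same for both members. Two bonds form, N2-C1 and N8-C6. C1-C6 drops to a single bond, and so does N2-N5. No atom leaves. Each product is a five-membered ring running C1, N2, N5, N8, C6, a triazoline with a double bond between N5 and N8 and the trimethylsilyl group on N2.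

For either member a barrier is the height above the separated molecules; one set of geometries, from B3LYP-D3(BJ)/def2-SVP, serves both levels; the numbers compared are electronic energies in the gas phase; gaps of 1.0 kcal/mol or less are left uncalled.

The methoxymethyl member comes to a barrier of 24.5 kcal/mol at M06-2X/def2-TZVP, the acetoxy member to one of 22.8 kcal/mol: the two lie 1.7 kcal/mol apart, and the acetoxy member has the lower barrier.

At ωB97M-V/def2-TZVP the calculation gives 22.1 kcal/mol for the methoxymethyl member and 20.4 kcal/mol for the acetoxy member; the gap is 1.7 kcal/mol, and the lower barrier is the acetoxy member's.

Between M06-2X/def2-TZVP and ωB97M-V/def2-TZVP the two barriers move by -2.4 kcal/mol (the methoxymethyl member) and -2.4 kcal/mol (the acetoxy member): taken as the acetoxy member's barrier less the methoxymethyl member's, the gap is -1.7 kcal/mol before the change and after, the same to the tenth.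

With 490 pairs of 505 reactions of this class counted, 2.3 kcal/mol is the median size of a barrier's move and 0.2 kcal/mol that of a gap's; eight of ten gaps move by 0.4 kcal/mol or less; the order that is called at M06-2X/def2-TZVP, in 271 pairs, stands at ωB97M-V/def2-TZVP in 256, is turned round in none and is too close to call in 15; the count takes in this pair too.

For a further pair of this class, the gap at M06-2X/def2-TZVP stands for the gap at ωB97M-V/def2-TZVP, give or take 0.4 kcal/mol in eight cases of ten; the barriers themselves move at least twice as far: 2.3 kcal/mol in the median against 0.2 kcal/mol; none of these numbers says how accurate either level is.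

This pair's own move of the gap, 0.0 kcal/mol, lies within the 0.4 kcal/mol that covers eight cases of ten; and the order stands: the lower barrier is the acetoxy member's at M06-2X/def2-TZVP and at ωB97M-V/def2-TZVP.

How often such an estimate holds was counted on some computed cases of the class; for further cases it may hold less often.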